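The bonds to make and break stand in the labelled reaction `Cl[B:2](Cl)[CH2:1]/[CH:4]=[CH:3]/c1ccco1>>Cl[B:2](Cl)[C@@H:3](c1ccco1)[CH:4]=[CH2:1]`: B2-C3 forms, B2-C1 breaks. The step drawn here, read from left to right, is a 1,3-borotropic shift of an allylboron compound.

The reactant, `Cl[B:2](Cl)[CH2:1]/[CH:4]=[CH:3]/c1ccco1`, is a three-carbon chain with boron on one end and a furan ring on the other. The boron atom, B2, carries two chlorine atoms and one carbon, C1, so three atoms surround it as drawn. C1 is a methylene carbon, bonded to B2 and to C4. C4 and C3 share the double bond of the chain, and each of them bears one hydrogen. That double bond is drawn trans, with C1 and the furan ring on opposite sides of it. C3 also bears the furan ring, a five-membered ring of four carbons and one oxygen, joined through the ring carbon next to the oxygen. The reactant has no stereocentre as drawn.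

Besides the two bonds to boron, the chain has two bonds to change. C1-C4 rises to a double bond, and C4-C3 drops to a single bond. The two chlorine atoms stay on boron and the furan ring stays on C3, with each drawn the same on both sides. Reactant and product are isomers.

The product, `[CH2:1]=[CH:4][C@@H:3]([B:2](Cl)Cl)c1ccco1`, has its boron on C3 and a new terminal double bond between C4 and C1. C1 now bears two hydrogens and no boron. C3 now bears boron, the furan ring, C4 and one hydrogen, which makes it a stereocentre, drawn here as one enantiomer.

Both barriers count from the reactant at its lowest located minimum, at B3LYP-D3(BJ)/def2-SVP, with geometries and harmonic frequencies of that level, as an ideal gas at 298.15 K and 1 atm; in this class one molecule passes through the saddle point. The Gibbs free energy of activation is the electronic barrier plus the changes in zero-point energy and thermal enthalpy, plus the entropy term, which is minus the temperature times the change in entropy. 27.8 kcal/mol in electronic energy, 29.1 kcal/mol in free energy: a correction of +1.3 kcal/mol. One molecule keeps its translation and nearly all its rotation: the entropy term alone comes to +2.3 kcal/mol. In the 131 reactions counted for this class the median correction is +2.8 kcal/mol, four in five from +1.4 kcal/mol to +4.1 kcal/mol; here it lies under that range. For a further reaction of the class: its electronic barrier plus 2.8 kcal/mol, margin 1.4 kcal/mol: enough in at least four of five counted reactions. Here: 27.8 kcal/mol plus 2.8 kcal/mol makes 30.6 kcal/mol, against 29.1 kcal/mol computed: 1.5 kcal/mol apart, outside the margin.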